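What does swapping the tail on the alkyne do to the barrier of this diazo cycloaddition?

Start with what is drawn. The diazo compound is `C[C:3](C)=[N+:4]=[N-:1]`, with two methyl groups on C3, N4 in the middle and N1 at the end. The alkyne of the acetoxymethyl member is `CC(=O)OCC[C:9]#[CH:7]`, and that of the (methoxycarbonyl)methyl member is `COC(=O)CC[C:9]#[CH:7]`. For the acetoxymethyl member, the reaction as drawn is `C[C:3](C)=[N+:4]=[N-:1].CC(=O)OCC[C:9]#[CH:7]>>CC(=O)OCC[C:9]1=[CH:7][C:3](C)(C)[N:4]=[N:1]1`. C3-C7 forms at the terminal alkyne carbon, N1-C9 forms at the internal one, and a five-membered ring closes.

Neither tail places its changed group on a reacting atom or next to one. C9 carries a chain of two methylene groups, and the change sits at the far end of that chain. In the acetoxymethyl member the chain ends in the oxygen of an acetate, and in the (methoxycarbonyl)methyl member it ends in the carbonyl carbon of a methyl ester.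

From the structures one would expect the two tails to act alike. The forecaster reasoned that the polar group would sit behind two saturated carbons and that its pull should fade along the chain. The forecaster argued that an oxygen one bond closer to C9 should leave that alkyne marginally more open to attack by the diazo terminus. The forecaster concluded that the two barriers would be about the same, with the acetoxymethyl member perhaps slightly the lower.

Unless the sentence names something else, read every energy as electronic energy at ωB97M-V/def2-TZVP on geometries from B3LYP-D3(BJ)/def2-SVP in the gas phase and every barrier as measured from the separated molecules. On the two barriers, the blind forecast that the two barriers would come out about the same does not hold: the barrier in electronic energy above the separated molecules at ωB97M-V/def2-TZVP//B3LYP-D3(BJ)/def2-SVP in the gas phase for the (methoxycarbonyl)methyl member, 11.9 kcal/mol, is higher than that for the acetoxymethyl member, 10.5 kcal/mol. The blind forecast of 0.3 kcal/mol for the gap between the two barriers in electronic energy above the separated molecules at ωB97M-V/def2-TZVP//B3LYP-D3(BJ)/def2-SVP in the gas phase came out 1.1 kcal/mol too small. Read from one member to the other, the barrier in electronic energy above the separated molecules at ωB97M-V/def2-TZVP//B3LYP-D3(BJ)/def2-SVP in the gas phase of the acetoxymethyl member lies 1.4 kcal/mol below that of the (methoxycarbonyl)methyl member.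

Now look at the transition state of each member. The bond to ask about at the carbon that carries the tail is N1-C9, and then C3-C7 at the terminal carbon. By bond order is meant the Wiberg bond order in the IAO basis, by charge the IAO charge, at B3LYP-D3(BJ)/def2-SVP. In the calculation, the transition state is early in both members. At the reacting atoms, the two members are about the same in the mean share of their change in bond order that the two forming bonds have made, the charge on C3, the charge on N1, the charge on C7, the charge on C9 and the synchronicity, all at the transition state.

Where does the step end? The reaction energy in electronic energy between the separate, relaxed molecules of the two sides at ωB97M-V/def2-TZVP//B3LYP-D3(BJ)/def2-SVP in the gas phase for the (methoxycarbonyl)methyl member, -61.4 kcal/mol, and that for the acetoxymethyl member, -61.3 kcal/mol, are about the same.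

And how far does the gap hang on the method? Finally, the barrier in electronic energy above the separated molecules at B3LYP-D3(BJ)/def2-SVP in the gas phase for the (methoxycarbonyl)methyl member, 7.6 kcal/mol, is higher than that for the acetoxymethyl member, 6.4 kcal/mol.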